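Here is the problem as it is set. We have the rearrangement `C/[CH:1]=[CH:8]/[N:2]=[C:6](/N)[CH2:5]C>>C[CH:1](/[CH:8]=[N:2]\[C-:6]=[NH2+])[CH2:5]C`, in which an ethyl group changes its place within one molecule. We are asked how high the barrier is and what the two lengths C5-C1 and C5-C6 are at the transition state. On the convention: unless something else is named, an energy here is an electronic energy at B3LYP-D3/TZVP in the gas phase, and a barrier is counted from the reactant as the data set optimised it on its own. The energies are the RGD1 data set's own, at B3LYP-D3/TZVP; the set assigned the saddle point to this reaction with a trained classifier and reports no path followed from it at a DFT level; bond orders and charges are ours, at B3LYP-D3(BJ)/def2-SVP on the data set's geometries.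

Let us read the structures. In the reactant `C/[CH:1]=[CH:8]/[N:2]=[C:6](/N)[CH2:5]C` the methylene carbon C5 of the ethyl group is bonded to C6, the carbon that also bears the amino group and is doubly bonded to N2. N2 is bonded to C8, and C8 is doubly bonded to C1, which carries a methyl group. In the product `C[CH:1](/[CH:8]=[N:2]\[C-:6]=[NH2+])[CH2:5]C` we find C5 on C1. Between the two pictures C5-C1 forms and C5-C6 breaks. C8-C1 and N2-C6 drop to single bonds, and C8-N2 and the bond from C6 to the amino nitrogen rise to double bonds. C6 keeps its two nitrogen neighbours and is drawn with a formal negative charge beside a positive amino nitrogen. The reacting atoms C5, C6, N2, C8 and C1 make up a ring of five atoms at the transition state.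

What kind of saddle point should we picture? The forecaster reasoned that a saturated alkyl carbon would have to hold partial bonds to two centres at once in a short cyclic array. It reasoned that alkyl groups migrate poorly compared with hydrogen, and that C6 would give up a covalent bond with only lone-pair donation from the two nitrogens in return. The forecaster thought that neither the methyl group on C1 nor the ethyl chain would help. From this it expected a high barrier. For the geometry the forecaster pictured the breaking bond as already stretched, and it expected the forming bond to be somewhat longer still.

Now the geometry of the saddle point. The calculation gives lengths of 2.25 Å for C5-C1 and 2.37 Å for C5-C6 at the transition state. On the forming bond, the forecast of 2.25 Å for C5-C1 came out exactly right, which counts as a hit. On the breaking bond, the forecast of 2.15 Å for C5-C6 came out 0.22 Å too short.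

How much bonding does C5 hold there? We need one definition: charges are IAO charges and bond orders are Wiberg bond orders in the IAO basis, at B3LYP-D3(BJ)/def2-SVP on the data set's geometries. The calculation gives a bond order of 0.44 for C5-C1 at the transition state and a bond order of 0.36 for C5-C6. For the two bonds of the chain we find a bond order of 1.40 for C8-C1 and a bond order of 1.40 for C8-N2. As an average, the two forming and breaking bonds have made 54% of their change in bond order on average, and the transition state is central.

Then the energies. For the climb the calculation gives an 80.7 kcal/mol barrier in electronic energy at B3LYP-D3/TZVP in the gas phase (above the reactant as the data set optimised it on its own). On that number, the blind forecast of 52.0 kcal/mol for the barrier in electronic energy at B3LYP-D3/TZVP in the gas phase (above the reactant as the data set optimised it on its own) came out 28.7 kcal/mol too low. For the two sides set against each other the calculation gives a reaction energy of 27.9 kcal/mol in electronic energy at B3LYP-D3/TZVP in the gas phase (between the molecules of the two sides, each as the data set optimised it on its own). For the way back it gives a reverse barrier of 52.8 kcal/mol in electronic energy at B3LYP-D3/TZVP in the gas phase (above the product as the data set optimised it on its own).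

Answer: a barrier of 80.7 kcal/mol in electronic energy at B3LYP-D3/TZVP in the gas phase (above the reactant as the data set optimised it on its own); C5-C1 at 2.25 Å and C5-C6 at 2.37 Å at the transition state.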